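`CC(C)(c1ccco1)[C:4]#[CH:6].C[BH:5]C>>CC(C)(c1ccco1)/[CH:4]=[CH:6]/[B:5](C)C`

`CC(C)(F)[C:4]#[CH:6].C[BH:5]C>>CC(C)(F)/[CH:4]=[CH:6]/[B:5](C)C`

The pair shown is made of two reactions of a single class: each time, from left to right as drawn, a hydroboration of an alkyne by a free monomeric borane, boron and hydrogen adding to one side over four centres.

Both reactions have dimethylborane on the left-hand side, with B5 bearing H5 and two methyl groups, and beside it a terminal alkyne whose triple bond joins C6, the carbon that carries a hydrogen, to C4, which is bonded to a carbon with two methyl groups. The right-hand side of each is an alkene with a dimethylboryl group. This product has two bonds that the left-hand side lacks, C6-B5 and C4-H5. B5-H5 is gone, and C6-C4, drawn triple on the left, is drawn double on the right. The one group that is changed stands on the carbon bonded to C4. In the 2-furyl member it is a five-membered ring with one oxygen, attached through the ring carbon next to that oxygen; in the fluoro member it is a single fluorine atom. On both sides of each reaction the group occupies this same position: next to C4, an atom whose bonds change, with C6 and B5 further off.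

Reaction energies are ranked with their signs, the more negative being the lower, and not ranked at 1.0 kcal/mol or less apart; for both members the reaction energy is taken between the separate, relaxed molecules of the two sides, right-hand side less left-hand side; the level B3LYP-D3(BJ)/def2-SVP and the gas phase are common to the four reaction energies; structures are not part of the comparison: reactants and products are those of B3LYP-D3(BJ)/def2-SVP, and so are the harmonic frequencies; free energy is meant at 298.15 K, with each molecule as an ideal gas at 1 atm; both reactions join two molecules into one; the entropy lost with the free motion of two molecules enters only the free energy, with a plus sign.

The 2-furyl member's reaction energy in electronic energy amounts to -54.9 kcal/mol, the fluoro member's to -57.5 kcal/mol, so that the fluoro member lies 2.6 kcal/mol lower.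

In free energy, -39.0 kcal/mol is computed as the reaction energy of the 2-furyl member, -42.3 kcal/mol as that of the fluoro member: the fluoro member is lower in reaction energy by 3.3 kcal/mol.

The difference, the fluoro member's reaction energy less the 2-furyl member's, is what a formal exchange would cost or give: the fluoro member's reaction forwards together with the 2-furyl member's backwards.

The 2-furyl member's reaction energy shifts by +15.9 kcal/mol between electronic energy and free energy; the fluoro member's shifts by +15.2 kcal/mol; the difference reads -2.6 kcal/mol in electronic energy and -3.3 kcal/mol in free energy and so changes by 0.7 kcal/mol.

Within the class (90 counted pairs from 68 reactions), a pair's difference changes by a median of 0.4 kcal/mol, against 15.7 kcal/mol for a reaction energy alone, both as sizes; in eight pairs out of ten the change is 0.8 kcal/mol or less; a lower member can be named in electronic energy in 57 pairs: in free energy the same member is lower in 54, the other in none, and the call is too close in 3; the pairs counted for the class include this pair.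

For a pair of the class that was not counted, the difference in free energy can be put equal to the one in electronic energy, a rule that is off by 0.8 kcal/mol or less eight times out of ten; in 54 of the 57 ranked pairs the lower member stays the same; single reaction energies are shifted at least twice as much, 15.7 kcal/mol against 0.4 kcal/mol in the median; whether the harmonic treatment is right in itself, these counts do not say.

This pair's own difference changes by 0.7 kcal/mol between the two settings, within the rule's 0.8 kcal/mol; in electronic energy as in free energy, the lower reaction energy belongs to the fluoro member.

How often such an estimate holds was counted on some computed cases of the class; for further cases it may hold less often.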